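`C[CH:3]([CH3:9])[S@@:5](C)=[N:4]C(=O)c1cc(F)cc(F)c1`

The bonds to be made and broken are H9-N4, H9-C9 and C3-S5, in the reaction `C[CH:3]([CH3:9])[S@@:5](C)=[N:4]C(=O)c1cc(F)cc(F)c1>>C[CH:3]=[CH2:9].C[S:5][NH:4]C(=O)c1cc(F)cc(F)c1`. As drawn, from left to right, this step is a syn elimination of a sulfilimine over five centres, the nitrogen taking the beta hydrogen, giving an alkene and a sulfenamide. The reactant `C[CH:3]([CH3:9])[S@@:5](C)=[N:4]C(=O)c1cc(F)cc(F)c1` is built around the sulfur atom S5, a stereocentre as drawn. S5 carries three substituents: a methyl group, an isopropyl group attached through its methine carbon C3, and the nitrogen atom N4, to which it is drawn with a double bond. C3 bears one hydrogen and two methyl groups, and one of these methyl carbons is C9, which holds H9, the hydrogen beta to sulfur. N4 bears no hydrogen in the reactant. Its other substituent is an acyl group, a benzoyl group with fluorine on both ring positions meta to the carbonyl carbon. The chain H9, C9, C3, S5, N4 runs through the five centres, and its two ends, H9 and N4, are unbonded in the reactant. H9-C9 breaks and H9-N4 forms at the nitrogen end of this chain, while C3-S5 breaks in the same step. C9-C3 rises to a double bond in propene, `[CH2:9]=[CH:3]C`. The sulfenamide `C[S:5][NH:4]C(=O)c1cc(F)cc(F)c1` has N4 bearing the former H9 and the acyl group, with a single bond to S5, which keeps its methyl group as its other substituent.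

The class here is one where one molecule passes through the saddle point; the barriers stand above the reactant at its lowest located minimum, and B3LYP-D3(BJ)/def2-SVP, gas phase, supplied energies, geometries and harmonic frequencies. Zero-point energy is what a molecule's vibrations keep at absolute zero; a barrier takes in its change from starting point to saddle point. On this step a correction of -3.9 kcal/mol links the electronic barrier, 23.5 kcal/mol, to the barrier with zero-point energy, 19.6 kcal/mol. Four in five corrections among 95 counted steps of this class fall between -3.9 kcal/mol and -3.5 kcal/mol; the median is -3.7 kcal/mol; the step told here lies at the lower end of that range. To estimate a further step of this class, take 3.7 kcal/mol off its electronic barrier and expect to be within 0.2 kcal/mol, as for at least four in five counted steps. The rule's answer for this step is 19.8 kcal/mol, the calculated barrier 19.6 kcal/mol; they part by 0.2 kcal/mol: inside the margin. B3LYP-D3(BJ)/def2-SVP puts this step's electronic barrier too low: on the same geometries ωB97M-V/def2-TZVP gives 34.7 kcal/mol.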